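Bonds to make and break in `C/[C:8]([N:5]=[N+:3]=[N-:1])=[N:2]\C1CCC1>>C[c:8]1[n:5][n:3][n:1][n:2]1C1CCC1`: N2-N1 is the one new bond, and none has to be broken. As drawn, from left to right, this step is an azide-tetrazole ring closure. The left side is an imidoyl azide built around C8, a carbon with three partners. It carries a methyl group, a double bond to N2 and a single bond to N5. N2 bears a cyclobutyl group, joined through a ring carbon that also carries one hydrogen. N5 opens an azide group, the chain N5, N3, N1, drawn with a positive formal charge on N3 and a negative one on N1. The right side is a tetrazole, a five-membered ring of one carbon and four nitrogens with no formal charge on any atom. Starting at C8, the ring runs through N5, N3, N1 and N2 and back to C8. The new bond N2-N1 ties the negatively charged end of the azide chain to the nitrogen that bears the cyclobutyl group. N2-C8 drops to a single bond. C8-N5 rises to a double bond, and N5-N3 drops to a single bond. The geometries come from B3LYP-D3(BJ)/def2-SVP and stay the same at both levels; all energies are electronic energies in the gas phase; reaction energies are differences between the reactant and the product, each at its lowest located minimum. From M06-2X/def2-TZVP to ωB97M-V/def2-TZVP this step's reaction energy goes from -20.5 kcal/mol to -23.3 kcal/mol: a shift of -2.8 kcal/mol. For this class (401 counted steps), the same change of level shifts the reaction energy by -2.4 kcal/mol in the median, by -2.9 kcal/mol to -2.2 kcal/mol in eight of ten; among those counted, this step lies inside that span. With a further step of this class in hand, take 2.4 kcal/mol off its reaction energy at M06-2X/def2-TZVP to estimate the one at ωB97M-V/def2-TZVP, allowing 0.5 kcal/mol, that span's farthest reach from its median; the margin tells how well the one level can stand in for the other in this class, not how accurate either is. This step by the rule: -20.5 kcal/mol less 2.4 kcal/mol comes to -22.9 kcal/mol, against -23.3 kcal/mol at ωB97M-V/def2-TZVP, a gap of 0.4 kcal/mol, inside the margin.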